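In `Fc1c(F)c(F)c([C:2]#[N+:5][S-:3])c(F)c1F` the carbon C2 carries a pentafluorophenyl ring and is triply bonded to N5, which has a formal positive charge and bears S3, the sulfur with the formal negative charge. In `CS[CH:1]=[CH2:9]` the alkene carbon C1 carries a methylthio group, and its partner C9 is a methylene end. The step as a whole reads `Fc1c(F)c(F)c([C:2]#[N+:5][S-:3])c(F)c1F.CS[CH:1]=[CH2:9]>>CS[C@@H:1]1[C:2](c2c(F)c(F)c(F)c(F)c2F)=[N:5][S:3][CH2:9]1`. Two bonds form, C2-C1 and S3-C9, and they close a five-membered ring of C1, C2, N5, S3 and C9. C1-C9 drops to a single bond, and C2-N5 stands as a double bond in the product, with the pentafluorophenyl ring still on C2 and the methylthio group still on C1. As drawn, from left to right, this step is a 1,3-dipolar cycloaddition of a nitrile sulfide to an alkene.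

The saddle point and the minima on both sides were optimised at B3LYP-D3(BJ)/def2-SVP, and every other level named below is a single point on those geometries. How high is the barrier of this step? How far does that number differ from one level to another, and how far does the reaction energy? The level is B3LYP-D3(BJ)/def2-SVP in the gas phase and the energies are given in electronic energy, unless something else is named; a barrier is counted from the separated molecules.

The shifts come first. A change of basis set alone opens the series, and set against B3LYP-D3(BJ)/def2-SVP, B3LYP-D3(BJ)/def2-TZVP//B3LYP-D3(BJ)/def2-SVP raises the barrier, counted from the separated molecules, by 3.3 kcal/mol, both in electronic energy in the gas phase. With the basis set kept and another functional in its place, set against B3LYP-D3(BJ)/def2-SVP, PBE0-D3(BJ)/def2-SVP//B3LYP-D3(BJ)/def2-SVP moves the barrier, counted from the separated molecules, by 0.5 kcal/mol, which counts as about the same, both in electronic energy in the gas phase. The remaining three levels replace functional and basis set at once, and two of them share the basis set of the first comparison. For the first of this pair, set against B3LYP-D3(BJ)/def2-SVP, ωB97X-D/def2-TZVP//B3LYP-D3(BJ)/def2-SVP raises the barrier, counted from the separated molecules, by 7.6 kcal/mol, both in electronic energy in the gas phase. For the second, set against B3LYP-D3(BJ)/def2-SVP, ωB97M-V/def2-TZVP//B3LYP-D3(BJ)/def2-SVP raises the barrier, counted from the separated molecules, by 4.0 kcal/mol, both in electronic energy in the gas phase. The last level carries a basis set of its own, and set against B3LYP-D3(BJ)/def2-SVP, M06-2X/6-311+G(d,p)//B3LYP-D3(BJ)/def2-SVP raises the barrier, counted from the separated molecules, by 4.0 kcal/mol, both in electronic energy in the gas phase.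

The barriers themselves stand in the same order of levels. The starting point of the series is a barrier in electronic energy above the separated molecules at B3LYP-D3(BJ)/def2-SVP in the gas phase that comes to 4.3 kcal/mol. The change of basis set brings a barrier in electronic energy above the separated molecules at B3LYP-D3(BJ)/def2-TZVP//B3LYP-D3(BJ)/def2-SVP in the gas phase that comes to 7.6 kcal/mol. The change of functional brings a barrier in electronic energy above the separated molecules at PBE0-D3(BJ)/def2-SVP//B3LYP-D3(BJ)/def2-SVP in the gas phase that comes to 3.8 kcal/mol. The pair of levels that share a basis set has a barrier in electronic energy above the separated molecules at ωB97X-D/def2-TZVP//B3LYP-D3(BJ)/def2-SVP in the gas phase that comes to 11.9 kcal/mol. Its second member has a barrier in electronic energy above the separated molecules at ωB97M-V/def2-TZVP//B3LYP-D3(BJ)/def2-SVP in the gas phase that comes to 8.3 kcal/mol. The series closes with a barrier in electronic energy above the separated molecules at M06-2X/6-311+G(d,p)//B3LYP-D3(BJ)/def2-SVP in the gas phase that comes to 8.2 kcal/mol.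

Now the reaction energies, again level by level. The series opens with a reaction energy in electronic energy between the separate, relaxed molecules of the two sides at B3LYP-D3(BJ)/def2-SVP in the gas phase that comes to -45.3 kcal/mol. The change of basis set brings a reaction energy in electronic energy between the separate, relaxed molecules of the two sides at B3LYP-D3(BJ)/def2-TZVP//B3LYP-D3(BJ)/def2-SVP in the gas phase that comes to -41.2 kcal/mol. The change of functional brings a reaction energy in electronic energy between the separate, relaxed molecules of the two sides at PBE0-D3(BJ)/def2-SVP//B3LYP-D3(BJ)/def2-SVP in the gas phase that comes to -54.0 kcal/mol. The pair of levels that share a basis set has a reaction energy in electronic energy between the separate, relaxed molecules of the two sides at ωB97X-D/def2-TZVP//B3LYP-D3(BJ)/def2-SVP in the gas phase that comes to -48.5 kcal/mol. Its second member has a reaction energy in electronic energy between the separate, relaxed molecules of the two sides at ωB97M-V/def2-TZVP//B3LYP-D3(BJ)/def2-SVP in the gas phase that comes to -53.7 kcal/mol. The series closes with a reaction energy in electronic energy between the separate, relaxed molecules of the two sides at M06-2X/6-311+G(d,p)//B3LYP-D3(BJ)/def2-SVP in the gas phase that comes to -50.3 kcal/mol.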